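Which bonds have to be made and broken in `C[N+:4](C)([CH2:3][C:1](C1CCC1)=[CH2:5])[O-:7]>>C[N:4](C)[O:7][CH2:5][C:1](C1CCC1)=[CH2:3]`?

The step drawn here, read from left to right, is a [2,3]-Meisenheimer rearrangement of an allylic amine oxide.

C5-O7 is the new bond, and C3-N4 is lost. The reactant, `[CH2:5]=[C:1]([CH2:3][N+:4](C)(C)[O-:7])C1CCC1`, is the amine oxide: N4 carries a formal positive charge and bears two methyl groups, the methylene carbon C3 and O7, and O7 carries the formal negative charge. C3 is bonded to C1, which also carries a cyclobutyl group and is joined by its double bond to C5, a methylene end. C3, C1 and C5 are the three carbons of the allyl unit, with N4 attached at C3 in the reactant and O7 attached at C5 in the product. The product, `[CH2:3]=[C:1]([CH2:5][O:7][N:4](C)C)C1CCC1`, is a neutral hydroxylamine ether, with no formal charge on N4 or O7. Here N4 bears the two methyl groups and O7, and O7 links N4 to C5, now a methylene carbon between O7 and C1. Inside the allyl unit, C1-C3 rises to a double bond and C5-C1 drops to a single bond. C3 is the methylene end of the product.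

Electronic energies in the gas phase are used throughout; reaction energies are differences between the reactant and the product, each at its lowest located minimum; one set of geometries, optimised at B3LYP-D3(BJ)/def2-SVP, serves both levels.

This step's reaction energy reads -14.2 kcal/mol at B3LYP-D3(BJ)/def2-SVP and -10.5 kcal/mol at B3LYP-D3(BJ)/def2-TZVP; that is a shift of +3.7 kcal/mol.

Within the class, over 91 counted steps, the median shift is +3.5 kcal/mol and eight of ten fall between +2.6 kcal/mol and +4.5 kcal/mol; among those counted, this step lies inside that span.

With a further step of this class in hand, add 3.5 kcal/mol to its reaction energy at B3LYP-D3(BJ)/def2-SVP to estimate the one at B3LYP-D3(BJ)/def2-TZVP; 1.0 kcal/mol is the margin, as far as that span reaches from the median; such a margin covers the move from one level to the other and says nothing of the error left at the second.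

Worked on this step, -14.2 kcal/mol plus 3.5 kcal/mol makes -10.7 kcal/mol; the calculation at B3LYP-D3(BJ)/def2-TZVP has -10.5 kcal/mol, a gap of 0.2 kcal/mol, inside the margin; taken over unchanged, the value at B3LYP-D3(BJ)/def2-SVP would lie 3.7 kcal/mol from the one at B3LYP-D3(BJ)/def2-TZVP.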